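Student: What happens to the four-membered ring of this pyridine compound, and how high is the barrier on the way?

Tutor: Let us take it slowly and start from the drawing. The step is `C[C@@H:8]1[C:5](=O)[CH:1]=[C:6]1c1cccnc1>>C/[CH:8]=[C:6](/c1cccnc1)[CH:1]=[C:5]=O`. On the left stands a ring of four carbons: C1, C5, C6 and C8. C5 is the carbonyl carbon of the ring and carries the oxygen. C8, its neighbour on one side, carries a methyl group and a hydrogen. C1, its neighbour on the other side, carries a hydrogen. C6 carries the pyridine ring, and it is joined to C8 and, by the ring's double bond, to C1. The step drawn here, read from left to right, is an electrocyclic ring opening of a cyclobutenone to a vinylketene.

Now compare the two sides of the arrow. C5-C8 breaks, so the four-membered ring is gone on the right. C5-C1 rises to a double bond, and C5 then holds double bonds to C1 and to its oxygen. C1-C6 drops to a single bond. C6-C8 rises to a double bond. The methyl group stays on C8, and the pyridine ring stays on C6.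

Two conventions will help us with the numbers. Barriers are counted from the minimum at the reactant end of the path; unless something else is named they are given in electronic energy, in the gas phase, at B3LYP-D3(BJ)/def2-SVP. Also, by bond order is meant the Wiberg bond order in the IAO basis.

Let us go along the path from the reactant end. Along the path the bonds change in one stage. Where does C5-C8 reach half of its change? C5-C8 reaches half of its change at 47% of the stretch of the path in which the bonds change. Stay with C5-C8 and its two carbons. At 51% of the stretch of the path in which the bonds change the electronic energy at B3LYP-D3(BJ)/def2-SVP in the gas phase is 28.4 kcal/mol above the minimum at the reactant end of the path, with C5-C8 at 2.09 Å (bond order 0.43). Where does the transition state lie? The transition state lies at 53% of the stretch of the path in which the bonds change. How far has the bond change come there? Judged by how far the bond change has come at the transition state, 58% (under 40% early, over 60% late), the transition state is central; the per cent of the stretch says where it lies on the way, which is another measure. How high is the barrier? The calculation arrives at a barrier of 28.4 kcal/mol at B3LYP-D3(BJ)/def2-SVP in the gas phase, in electronic energy, above the minimum at the reactant end of the path, and beside it stands a barrier of 31.3 kcal/mol at ωB97M-V/def2-TZVP//B3LYP-D3(BJ)/def2-SVP in the gas phase, in electronic energy, above the minimum at the reactant end of the path.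

Now take C5-C8 once more, on the product side of the transition state. At 96% of the stretch of the path in which the bonds change the electronic energy at B3LYP-D3(BJ)/def2-SVP in the gas phase is 16.9 kcal/mol above the minimum at the reactant end of the path, with C5-C8 at 2.50 Å (bond order 0.10). At 96% of that stretch the path is not yet at its end: the energy there lies 16.6 kcal/mol above the minimum at the product end of the path. The step comes with a reaction energy of 0.3 kcal/mol at B3LYP-D3(BJ)/def2-SVP in the gas phase, in electronic energy, between the minima at the two ends of the path.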